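`C[C@H:5]1[CH:7]=[C:4](c2cc(F)cc(F)c2)[CH2:9][C:6](=O)[O:8]1>>C/[CH:5]=[CH:7]\[C:4](c1cc(F)cc(F)c1)=[CH2:9].O=[C:6]=[O:8]`

`C[C@H:5]1[CH:7]=[C:4](Cl)[CH2:9][C:6](=O)[O:8]1>>C/[CH:5]=[CH:7]\[C:4](Cl)=[CH2:9].O=[C:6]=[O:8]`

The pair shown is made of two reactions of a single class: from left to right as drawn, a retro-hetero-Diels-Alder loss of carbon dioxide from a 3,6-dihydro-2-pyranone to a diene each time.

The single change between the two reactions is the group on C4: a 3,5-difluorophenyl ring in the 3,5-difluorophenyl member, a chlorine atom in the chloro member. The left-hand side of each reaction holds one molecule, a six-membered lactone. Its ring runs O8, C6, C9, C4, C7, C5 and back to O8; C6 is the carbonyl carbon, C9 a methylene carbon, C4 and C7 the two ends of the ring double bond, and C5 a stereocentre bearing a methyl group. The right-hand side holds two molecules: carbon dioxide, built from C6, O8 and the carbonyl oxygen, and an open-chain diene running C5, C7, C4, C9, with a methylene end at C9. In both members C9-C6 breaks and C5-O8 breaks, and the ring is gone. C9-C4, C7-C5 and O8-C6 each rise to a double bond, and C4-C7 drops to a single bond. The stereocentre at C5 is gone as well; the methyl group and C4 stand cis across the new double bond C7-C5. On the left-hand side the changed group sits on C4, itself an atom whose bonds change, next to C9, which loses its bond to C6. On the right-hand side it sits on C4 as an inner carbon of the diene, between the double bond to C9 and the single bond to C7.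

What is compared throughout is the electronic reaction energy in the gas phase; either member's reaction energy is a difference between the separate, relaxed molecules of the two sides: right-hand side less left-hand side; reaction energies are ranked with their signs, the more negative being the lower, and not ranked at 1.0 kcal/mol or less apart; the structures of reactants and products were optimised once, at B3LYP-D3(BJ)/def2-SVP, and both levels use them.

The reaction energies at B3LYP/def2-SVP are 3.3 kcal/mol (the 3,5-difluorophenyl member) and 1.6 kcal/mol (the chloro member): the chloro member is lower in reaction energy by 1.7 kcal/mol.

At B3LYP-D3(BJ)/def2-SVP the reaction energy of the 3,5-difluorophenyl member is 6.5 kcal/mol and that of the chloro member 5.8 kcal/mol; the two differ by 0.7 kcal/mol: too close to call.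

On paper, the chloro member's reaction forwards and the 3,5-difluorophenyl member's backwards add up to an exchange, whose energy is the chloro member's reaction energy less the 3,5-difluorophenyl member's.

As the level changes, the 3,5-difluorophenyl member's reaction energy shifts by +3.2 kcal/mol, the chloro member's by +4.2 kcal/mol: the difference goes from -1.7 kcal/mol to -0.7 kcal/mol, a change of 1.0 kcal/mol.

Within the class (387 counted pairs from 306 reactions), this change of level shifts a reaction energy by 4.5 kcal/mol and the difference within a pair by 0.4 kcal/mol, median sizes; in eight pairs out of ten the difference changes by at most 0.9 kcal/mol; ranking is possible at B3LYP/def2-SVP for 276 pairs: at B3LYP-D3(BJ)/def2-SVP the ranking comes out the same in 258, opposite in none, too close to call in 18; that count includes this pair.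

Given a further pair from this class, the difference at B3LYP/def2-SVP serves as the estimate at B3LYP-D3(BJ)/def2-SVP, to within 0.9 kcal/mol eight times out of ten; of the 276 ranked pairs the ranking survives in 258; for a single reaction energy the median shift is 4.5 kcal/mol, two times the difference's 0.4 kcal/mol or more; the accuracy of either level is not what these counts test.

Held against that rule, this pair's difference changes by 1.0 kcal/mol, outside the rule's 0.9 kcal/mol; the ranking that can be given at B3LYP/def2-SVP, with the chloro member lower, is too close to call at B3LYP-D3(BJ)/def2-SVP.

How often such an estimate holds was counted on some computed cases of the class; for further cases it may hold less often.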